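Start with what is drawn, and trust nothing else yet: `COC(=O)[C:6](/[CH:9]=[N:5]/C1CC1)=[N+:2]=[N-:7]>>COC(=O)[c:6]1[cH:9][n:5](C2CC2)[n:7][n:2]1`. On the left, C6 bears the ester group and the diazo unit N2-N7, and its neighbour C9 bears one hydrogen and a double bond to N5. N5 in turn bears the cyclopropyl ring. The right-hand side holds a five-membered ring with the ester group and the cyclopropyl ring as its substituents. What has to happen to get from one side to the other? The one bond that has to form is N5-N7.

As drawn, from left to right, this step is a ring closure of an alpha-diazoimine to a 1,2,3-triazole.

The drawing says what must change, but it does not say what the change costs. What could a reader of structures offer before any calculation? The forecaster reasoned that the chain only had to rotate about C6-C9 to bring N7 and N5 within bonding distance. It expected the cost to be mostly torsion and electronic reorganisation. The forecaster reasoned that the ester group should stabilise the diazo carbon in the reactant and should raise the barrier a little. It thought the cyclopropyl group would slightly help the closure. The forecaster expected the reaction to release energy because the linear diazo group would become a triazole ring bearing a conjugating ester. It reasoned that the ester's stabilisation of the reactant should temper that release.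

Those are opinions, and a number needs stated terms before it can test them. The level is ωB97M-V/def2-TZVP//B3LYP-D3(BJ)/def2-SVP in the gas phase and the energies are given in electronic energy, unless something else is named; a barrier is counted from the reactant at its lowest located minimum.

How high, then, is the saddle point? The calculation finds a barrier in electronic energy above the reactant at its lowest located minimum at ωB97M-V/def2-TZVP//B3LYP-D3(BJ)/def2-SVP in the gas phase that comes to 10.2 kcal/mol. The blind forecast of 9.0 kcal/mol for the barrier in electronic energy above the reactant at its lowest located minimum at ωB97M-V/def2-TZVP//B3LYP-D3(BJ)/def2-SVP in the gas phase lies 1.2 kcal/mol under the calculated value and counts as a hit.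

Does that figure depend on where the count begins? A second starting point is the minimum at the reactant end of the path, and from it the climb is a barrier in electronic energy above the minimum at the reactant end of the path at ωB97M-V/def2-TZVP//B3LYP-D3(BJ)/def2-SVP in the gas phase that comes to 10.2 kcal/mol.

What happens when the geometries stay fixed and the method changes? On the geometries optimised at B3LYP-D3(BJ)/def2-SVP, the saddle point's and those of the minima on both sides, the barrier in electronic energy above the reactant at its lowest located minimum in the gas phase comes to 7.9 kcal/mol at B3LYP-D3(BJ)/def2-SVP, 7.1 kcal/mol at B3LYP-D3(BJ)/6-31G(d), 8.1 kcal/mol at PBE0-D3(BJ)/def2-SVP, 8.7 kcal/mol at PBE0-D3(BJ)/def2-TZVP and 10.2 kcal/mol at ωB97M-V/def2-TZVP. How far does each alternative stand from the level of the geometries? Set against B3LYP-D3(BJ)/def2-SVP, B3LYP-D3(BJ)/6-31G(d)//B3LYP-D3(BJ)/def2-SVP moves the barrier, counted from the reactant at its lowest located minimum, by 0.8 kcal/mol, which counts as about the same, both in electronic energy in the gas phase. For the second functional, set against B3LYP-D3(BJ)/def2-SVP, PBE0-D3(BJ)/def2-SVP//B3LYP-D3(BJ)/def2-SVP moves the barrier, counted from the reactant at its lowest located minimum, by 0.2 kcal/mol, which counts as about the same, both in electronic energy in the gas phase. With its wider basis set, set against B3LYP-D3(BJ)/def2-SVP, PBE0-D3(BJ)/def2-TZVP//B3LYP-D3(BJ)/def2-SVP moves the barrier, counted from the reactant at its lowest located minimum, by 0.9 kcal/mol, which counts as about the same, both in electronic energy in the gas phase.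

The gas phase is an assumption too, so what does a continuum medium do to the climb? Going from the gas phase to a conductor-like polarizable continuum model of acetonitrile at B3LYP-D3(BJ)/def2-SVP, in electronic energy, moves the barrier, counted from the reactant at its lowest located minimum, by 0.3 kcal/mol, which counts as about the same. Next comes the second model of that solvent: going from the gas phase to the SMD (solvation model based on density) continuum model of acetonitrile at B3LYP-D3(BJ)/def2-SVP, in electronic energy, moves the barrier, counted from the reactant at its lowest located minimum, by 0.9 kcal/mol, which counts as about the same. The other solvent gets the same test: going from the gas phase to a conductor-like polarizable continuum model of toluene at B3LYP-D3(BJ)/def2-SVP, in electronic energy, moves the barrier, counted from the reactant at its lowest located minimum, by 0.1 kcal/mol, which counts as about the same. Last comes its second model: going from the gas phase to the SMD (solvation model based on density) continuum model of toluene at B3LYP-D3(BJ)/def2-SVP, in electronic energy, moves the barrier, counted from the reactant at its lowest located minimum, by 0.8 kcal/mol, which counts as about the same.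

Where does the step lead? The path ends with a reaction energy in electronic energy between the minima at the two ends of the path at ωB97M-V/def2-TZVP//B3LYP-D3(BJ)/def2-SVP in the gas phase that comes to -19.3 kcal/mol. The calculation also holds a reaction energy in electronic energy between the minima at the two ends of the path at B3LYP-D3(BJ)/def2-SVP in the gas phase that comes to -14.5 kcal/mol. The two sides show a reaction energy in electronic energy between the separate, relaxed molecules of the two sides at ωB97M-V/def2-TZVP//B3LYP-D3(BJ)/def2-SVP in the gas phase that comes to -19.3 kcal/mol. The blind forecast of -22.0 kcal/mol for the reaction energy in electronic energy between the separate, relaxed molecules of the two sides at ωB97M-V/def2-TZVP//B3LYP-D3(BJ)/def2-SVP in the gas phase lies 2.7 kcal/mol under the calculated value.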